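The bonds to be made and broken are read from this reaction: `C[N+:9](=[CH2:7])[CH2-:8].CC(=O)[C:6]#[CH:3]>>CC(=O)[C:6]1=[CH:3][CH2:7][N:9](C)[CH2:8]1`. The step drawn here, read from left to right, is a 1,3-dipolar cycloaddition of an azomethine ylide to an alkyne. Two bonds form, C7-C3 and C8-C6, and none breaks outright. C7-N9 drops to a single bond. C3-C6 drops to a double bond. N9-C8 is drawn as a single bond on both sides of the arrow.

Take the ylide, `[CH2:7]=[N+:9]([CH2-:8])C`, a chain of three atoms: C7, N9 and C8. N9 stands in the middle, carries a methyl group and the formal positive charge, and is double-bonded to C7. C7 is a methylene end with no formal charge. C8 is the other methylene end; it bears the formal negative charge and is held to N9 by a single bond.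

The alkyne, `[CH:3]#[C:6]C(C)=O`, brings the triple bond between C3 and C6. C3 is the open end of that triple bond and bears one hydrogen. C6 bears the acetyl group, a ketone carbonyl with a methyl group on it. So the two ends of the ylide meet the two carbons of the triple bond: C7 goes to C3, the carbon with the hydrogen, and C8 goes to C6, the carbon with the acetyl group.

The new ring in `CC(=O)[C:6]1=[CH:3][CH2:7][N:9](C)[CH2:8]1` has five members: C6, C3, C7, N9 and C8. The formal charges are gone, and N9 is a neutral amine nitrogen bearing its methyl group. The acetyl group stands on C6, at one end of the ring's double bond, and C3 with its one hydrogen stands at the other end.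

Counted from the complex of the two partners: electronic energies, gas phase, geometries from B3LYP-D3(BJ)/def2-SVP throughout. The two molecules first bind to a complex that lies 11.8 kcal/mol below them at B3LYP-D3(BJ)/def2-SVP; the saddle point lies above that complex and 11.7 kcal/mol below the separated molecules: hence the barriers here count from the complex. The depth of the complex is no sharp number here: in a double-zeta basis close partners borrow each other's basis functions, and that lowers both the complex and the transition state by a few kcal/mol against the separated molecules. From B3LYP-D3(BJ)/def2-SVP to ωB97M-V/def2-TZVP this step's barrier goes from 0.1 kcal/mol to 0.4 kcal/mol: by +0.3 kcal/mol. In its class, 137 steps computed alike, the same change comes to +1.1 kcal/mol in the median and to between 0.0 kcal/mol and +1.7 kcal/mol in eight of ten: this step lies inside that span. What to allow for on a next step of this class computed alike: 1.1 kcal/mol around the barrier at B3LYP-D3(BJ)/def2-SVP with the class's median added, as in eight of ten or more of these steps. For this step too the sum came within the allowance: 1.2 kcal/mol, 0.8 kcal/mol from its barrier at ωB97M-V/def2-TZVP; with nothing added the two barriers lie 0.3 kcal/mol apart; this step is itself among the 137 steps counted.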